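`C[N+:2](=[CH2:4])[CH2-:8].CC(=O)N[CH:7]=[CH2:5]`

The acetamido group on C7 of `C=CNC(C)=O` becomes a propyl group in `C=CCCC`: what does this one change do to the addition of the dipole `C=[N+]([CH2-])C`?

For the acetamido member the reaction as drawn is `C[N+:2](=[CH2:4])[CH2-:8].CC(=O)N[CH:7]=[CH2:5]>>CC(=O)N[C@H:7]1[CH2:8][N:2](C)[CH2:4][CH2:5]1`. In both members C4-C5 and C8-C7 form and a five-membered ring closes, while C5-C7 and C4-N2 each drop to a single bond. The group sits directly on a reacting atom: C7 is one end of the new bond C8-C7, and its neighbour C5 is one end of the new bond C4-C5.

Several questions are open. How high is the barrier in each member? How evenly, and how far, have the two new bonds come at the transition state? What charge sits on the four carbons that bond? Where does the step end?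

The barrier is the opening question. The level here is ωB97M-V/def2-TZVP//B3LYP-D3(BJ)/def2-SVP in the gas phase and the kind of energy electronic energy, save where another is named; a barrier is measured from the separated molecules. With that convention, from the acetamido member to the propyl member the barrier in electronic energy above the separated molecules at ωB97M-V/def2-TZVP//B3LYP-D3(BJ)/def2-SVP in the gas phase goes down by 1.9 kcal/mol, from 1.4 kcal/mol to -0.5 kcal/mol.

Now the transition state of each member. The bond orders are of Wiberg's kind, in the IAO basis and the charges are IAO charges, at B3LYP-D3(BJ)/def2-SVP. Across the pair, the transition state is early in both members.

The group stands on C7. The bonds to ask about are C8-C7, at the carbon with the group, and then C4-C5, at its neighbour. Their balance comes out in the synchronicity: the synchronicity at the transition state of the propyl member, 0.99, is larger than that at the transition state of the acetamido member, 0.90. At the transition state of the propyl member, C4-C5 and C8-C7 are about equally far along. How far have the two bonds come on average? The mean share of their change in bond order that the two forming bonds have made at the transition state of the propyl member, 19%, is smaller than that at the transition state of the acetamido member, 27%.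

The charge on the carbon that carries the group comes next. In the calculation, the charge on C7 at the transition state of the propyl member, -0.15 e, is more negative than that at the transition state of the acetamido member, -0.07 e. At the neighbouring alkene carbon, the charge on C5 at the transition state of the acetamido member, -0.34 e, and that at the transition state of the propyl member, -0.32 e, are about the same. At the two ends of the dipole, the charge on C8 at the transition state of the propyl member, -0.31 e, is more positive than that at the transition state of the acetamido member, -0.34 e, and the charge on C4 at the transition state of the acetamido member, -0.27 e, is more positive than that at the transition state of the propyl member, -0.30 e.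

Where does the step end? The reaction energy in electronic energy between the separate, relaxed molecules of the two sides at ωB97M-V/def2-TZVP//B3LYP-D3(BJ)/def2-SVP in the gas phase for the propyl member, -73.8 kcal/mol, is lower than that for the acetamido member, -72.4 kcal/mol.

One pair of barriers remains: the barrier in electronic energy above the separated molecules at B3LYP-D3(BJ)/def2-SVP in the gas phase for the acetamido member, -2.0 kcal/mol, is higher than that for the propyl member, -3.2 kcal/mol.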